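In `C[CH2:8][OH:6].C1C[C:1](=[O:7])C1>>C[CH:8]=[O:6].C1C[CH:1]([OH:7])C1`, the bonds H8-C1 and H6-O7 must form, and the bonds H8-C8 and O6-H6 must break. As drawn, from left to right, this step is an uncatalysed transfer of two hydrogens from an alcohol to a carbonyl group. The alcohol is ethanol, `C[CH2:8][OH:6]`, and the carbonyl compound is cyclobutanone, `[O:7]=[C:1]1CCC1`. In ethanol, C8 carries a methyl group, H8, one further hydrogen and the hydroxyl oxygen O6, which holds H6. In cyclobutanone, C1 belongs to a four-membered ring, is doubly bonded to O7 and has two methylene carbons as its ring neighbours. H8 passes from C8 to C1, and H6 passes from O6 to O7. C8-O6 rises to a double bond in acetaldehyde, `C[CH:8]=[O:6]`, where C8 is the aldehyde carbon, bearing the methyl group and one hydrogen. C1-O7 drops to a single bond in cyclobutanol, `[OH:7][CH:1]1CCC1`, where C1 bears the former H8 and O7 bears the former H6. Every barrier here is an electronic energy at B3LYP-D3(BJ)/def2-SVP; a solvent model enters by single points alone, on the geometries optimised in the gas phase; a barrier is counted from the separated molecules. This step's barrier is 24.6 kcal/mol in a conductor-like polarizable continuum model of acetonitrile and 24.0 kcal/mol in the SMD (solvation model based on density) continuum model of acetonitrile, and the shift is -0.6 kcal/mol. Across the 249 steps counted in this class, the shifts centre on a median of -0.8 kcal/mol, with eight of ten inside -1.0 kcal/mol to -0.5 kcal/mol; this step belongs to those counted and lies within that span. If a further step of this class is in question, the class's rule gives that step's barrier in the SMD model of acetonitrile as the one in the conductor-like model of acetonitrile less 0.8 kcal/mol, the margin being 0.3 kcal/mol, the farthest that the span runs from its median; what the margin covers is the shift's spread among the counted steps, not a model's error. For the step at hand, 24.6 kcal/mol less 0.8 kcal/mol gives 23.8 kcal/mol, and the calculation in the SMD model of acetonitrile has 24.0 kcal/mol; the two lie 0.2 kcal/mol apart, inside the margin; the barrier in the conductor-like model of acetonitrile, left as it is, lies 0.6 kcal/mol from the value computed in the SMD model of acetonitrile. On the same geometries the more reliable ωB97M-V/def2-TZVP puts this step's gas-phase barrier 8.6 kcal/mol higher than B3LYP-D3(BJ)/def2-SVP does.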